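What could the forecaster see, and what could it not? It had the two structures, the bonds that change, the level and the medium; it had no energy, no length and no charge. The step as drawn is `NC(O)[O:6][CH3:1].C[CH:9]=[CH2:8]>>C[CH:9]([CH2:8][O:6]C(N)O)[CH3:1]`. Partner A is `[CH3:1][O:6]C(N)O`, which bears C1 and O6, and partner B is `[CH2:8]=[CH:9]C`, which bears C8 and C9.

What has to happen can be read off the drawing. C9-C1 forms, C8-O6 forms and C1-O6 breaks in the same step, so the methyl carbon C1 passes from O6 to C9. C9-C8 drops to a single bond. Two bonds form and one breaks. In the product C9 carries two methyl groups and the methylene C8, and C8 is joined to O6. The amino and hydroxy groups stay on their carbon next to O6. The four atoms C1, O6, C8 and C9 make up the ring of the transition state. What the drawing cannot tell is what all this costs and where the atoms stand at the top of the path.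

The forecaster reasoned that a methyl group carried across a four-membered ring would be denied the inverted, linear arrangement of a cheap alkyl transfer. The forecaster argued that a simple terminal alkene and an ordinary ether oxygen would offer no electronic help. From these costs the forecaster inferred a number for the barrier above the reactant complex. The forecaster expected the forming C8-O6 bond to be stretched at the saddle point. It expected the forming C9-C1 bond to be longer still because methyl transfer should lag in a four-center process. The forecaster judged that the transition state would be central because breaking and forming should all be underway with no strong drive toward either end.

Each of these claims needs its own test, and the shape of the path comes before any of them. Is there an intermediate to reckon with? The path has a single stage.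

How much does the step cost? Any answer needs a convention: energies are given in electronic energy at ωB97M-V/def2-TZVP//B3LYP-D3(BJ)/def2-SVP in the gas phase, unless something else is named, and a barrier is counted from the complex of the two partners. What separates the two ends of the path? The step comes with a -24.2 kcal/mol reaction energy in electronic energy between the minima at the two ends of the path at ωB97M-V/def2-TZVP//B3LYP-D3(BJ)/def2-SVP in the gas phase. Where does the energy go at the top, in each partner and between them? The 60.3 kcal/mol of electronic energy to distort partner A, the 11.4 kcal/mol of electronic energy to distort partner B and the electronic interaction energy of 9.5 kcal/mol between them add up to the barrier of 81.2 kcal/mol in electronic energy above the separated molecules at B3LYP-D3(BJ)/def2-SVP in the gas phase. What height must the step clear from its starting point? The calculation gives a barrier in electronic energy above the complex of the two partners at ωB97M-V/def2-TZVP//B3LYP-D3(BJ)/def2-SVP in the gas phase that comes to 90.1 kcal/mol. The blind forecast of 72.0 kcal/mol for the barrier in electronic energy above the complex of the two partners at ωB97M-V/def2-TZVP//B3LYP-D3(BJ)/def2-SVP in the gas phase lies 18.1 kcal/mol under the calculated value.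

Now the geometry, one bond at a time, and the new carbon-carbon bond can open the inspection. The computed path has C9-C1 at 1.53 Å at the product end of the path and C9-C1 at 2.43 Å at the transition state. The forecast of 2.28 Å for C9-C1 is 0.15 Å shorter than the calculated value and counts as a hit.

The same two questions apply to the new carbon-oxygen bond. Its computed values are C8-O6 at 1.42 Å at the product end of the path and C8-O6 at 1.73 Å at the transition state. The forecast of 1.98 Å for C8-O6 is 0.25 Å longer than the calculated value.

And the bond that has to break? The optimised structures have C1-O6 at 1.41 Å at the reactant end of the path and C1-O6 at 1.95 Å at the transition state. C1-O6 at the transition state, 1.95 Å, is longer than C8-O6, 1.73 Å.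

A length is one measure of a bond, and the next measures need their own definition: the bond orders are of Wiberg's kind, in the IAO basis and the charges are IAO charges, at B3LYP-D3(BJ)/def2-SVP. Has charge moved between the partners at the top of the path? Partner A has taken up 0.03 e of charge at the transition state and partner B has given up 0.03 e of charge at the transition state. Which frontier pairing lies closer? The gap from the HOMO of partner A to the LUMO of partner B at B3LYP-D3(BJ)/def2-SVP, 7.6 eV, is smaller than the gap from the HOMO of partner B to the LUMO of partner A at B3LYP-D3(BJ)/def2-SVP, 8.6 eV. What happens on the two alkene carbons? The calculation places a charge of -0.31 e on C8 at the reactant end of the path and a charge of -0.09 e on C8 at the transition state. For the other alkene carbon it places a charge of -0.11 e on C9 at the reactant end of the path and a charge of -0.24 e on C9 at the transition state.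

That leaves the question of where the saddle point stands between the two ends, and lengths of different bonds cannot settle it alone. The bond orders come in here: the structure has a C9-C1 bond order of 0.42, a C8-O6 bond order of 0.56 and a C1-O6 bond order of 0.46. The alkene bond has a C9-C8 bond order of 1.34. How much of each change is done? C9-C1 has covered 41% of the way to its product bond order, C8-O6 has covered 59% of the way to its product bond order and C1-O6 has covered 52% of the way to its product bond order. On average the three forming and breaking bonds stand at 51% of their change in bond order, with a synchronicity of 0.91 at the transition state. The blind forecast that the transition state would be central holds: the transition state is central.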